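The forecaster could see the two structures, the bonds that change, the level, the medium and what was asked. No number of the calculation was in its view. Partner A is `O=[C:1]=[CH:9]F`, which bears C1 and C9, and partner B is `[O:4]=[CH:7]CC(F)F`, which bears O4 and C7. Partner A carries a fluorine on C9, and C1 bears a doubly bonded oxygen as well as the double bond to C9. Partner B is an aldehyde whose carbonyl carbon C7 bears a chain ending in a difluoromethyl group. Two bonds form, C9-C7 and C1-O4. Both C9-C1 and C7-O4 are double bonds in the partners and single bonds in the drawn product. The product holds a four-membered ring, with fluorine on one ring carbon and the side chain on another.

The forecaster reasoned that C1 would be strongly electrophilic because the oxygen and the cumulated double bond would pull electron density from it. It reasoned that the lone pairs of O4 would make that atom the natural nucleophile. The forecaster expected the C1-O4 interaction to lead and the C9-C7 closure to lag. It reasoned that the fluorine on C9 would help the attack at C1 and that it would make C9 a poorer nucleophile toward C7. It assumed that the difluoromethyl group would weaken O4 as a donor and would make C7 a somewhat better acceptor. The forecaster judged that these two effects would roughly offset. The forecaster reasoned that the C1-O4 distance at the transition state would be the shorter one and that C9-C7 would remain the longer. The forecaster concluded that the transition state would be central when averaged over both bonds. The forecaster reasoned that a four-centre process between two neutral closed-shell molecules would face a real electronic barrier with no catalyst present. The forecaster thought that the free energy would add the cost of bringing two molecules together into one ordered complex.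

The calculation takes over with the shape of the path. The path runs in one stage, and the transition state has a single imaginary frequency of 338i cm-1. The optimised structure has C9-C7 measuring 2.40 Å at the transition state. The forecast of 2.45 Å for C9-C7 came out 0.05 Å too long, which counts as a hit. The other forming bond has C1-O4 measuring 1.84 Å. The forecast of 1.85 Å for C1-O4 came out 0.01 Å too long, which counts as a hit. The ring closes with C9-C7 measuring 1.54 Å at the product end of the path and C1-O4 measuring 1.37 Å. Along the reaction coordinate, C9-C7 makes up 21% of the stretching of the two forming bonds in the imaginary mode, while C1-O4 makes up 79% of the stretching of the two forming bonds in the imaginary mode.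

How far have the bonds come? By bond order is meant the Wiberg bond order in the IAO basis, by charge the IAO charge, at B3LYP-D3(BJ)/def2-SVP. The structure carries a C9-C7 bond order of 0.24 at the transition state and a C1-O4 bond order of 0.38. The two bonds that the partners bring along show a C9-C1 bond order of 1.38 and a C7-O4 bond order of 1.51. C9-C7 stands at 25% of its change in bond order, and C1-O4 stands at 34% of its change in bond order. On average the two forming bonds stand at 29% of their change in bond order, with a synchronicity of 0.84 at the transition state. The blind forecast that the transition state would be central does not hold: the saddle point is early.

The energy of the step comes next. Unless something else is named, an energy here is a free energy (harmonic, 1 M) at ωB97M-V/def2-TZVP on geometries from B3LYP-D3(BJ)/def2-SVP in the gas phase, and a barrier is counted from the separated molecules. Among the frontier orbitals, the gap from the HOMO of partner A to the LUMO of partner B at B3LYP-D3(BJ)/def2-SVP, 5.3 eV, and the gap from the HOMO of partner B to the LUMO of partner A at B3LYP-D3(BJ)/def2-SVP, 5.2 eV, are about the same. Reshaping the partners takes energy, and the electronic distortion energy of partner A at B3LYP-D3(BJ)/def2-SVP in the gas phase, 15.4 kcal/mol, is larger than that of partner B, 5.1 kcal/mol. The 15.4 kcal/mol of electronic energy to distort partner A, the 5.1 kcal/mol of electronic energy to distort partner B and the electronic interaction energy of -11.2 kcal/mol between them add up to the barrier of 9.3 kcal/mol in electronic energy above the separated molecules at B3LYP-D3(BJ)/def2-SVP in the gas phase. For the whole step, the calculation gives a reaction energy of -29.0 kcal/mol in free energy (harmonic, 1 M) between the separate, relaxed molecules of the two sides at ωB97M-V/def2-TZVP//B3LYP-D3(BJ)/def2-SVP in the gas phase. The step itself carries a barrier in free energy (harmonic, 1 M) above the separated molecules at ωB97M-V/def2-TZVP//B3LYP-D3(BJ)/def2-SVP in the gas phase that comes to 24.3 kcal/mol. The blind forecast of 33.0 kcal/mol for the barrier in free energy (harmonic, 1 M) above the separated molecules at ωB97M-V/def2-TZVP//B3LYP-D3(BJ)/def2-SVP in the gas phase came out 8.7 kcal/mol too high.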